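Start at the reactant end of the path and take on trust only what is drawn: `C/[N+:5]([CH2-:1])=[CH:9]\C.CC(C)[C:3]#[CH:6]>>CC(C)[C:3]1=[CH:6][CH2:1][N:5](C)[C@@H:9]1C`. As drawn, from left to right, this step is a 1,3-dipolar cycloaddition of an azomethine ylide to an alkyne.

Read the left side atom by atom. In the ylide, N5 carries the formal positive charge and a methyl group. C1 is a methylene end with the formal negative charge, bonded to N5. C9 is double-bonded to N5 and carries a hydrogen and a second methyl group. In the alkyne, C3 carries the isopropyl group, C6 carries a hydrogen, and the two are joined by a triple bond. Nothing on the left joins C1 to C6 or C9 to C3.

Now the right side. Two bonds must form, C9-C3 and C1-C6. C9-N5 drops to a single bond, and C3 and C6 are joined by a double bond there. The ring as drawn has five members: C3, C6, C1, N5 and C9, in that order. C1 is still bonded to N5 and is now a ring methylene, and C6 still carries its hydrogen. Neither N5 nor C1 carries a formal charge on this side. C9 is a stereocentre in the drawn product, and the isopropyl group stands on C3.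

All of that is bookkeeping: a drawing gives neither a distance nor a height. A sceptic wants both, and wants to know what each is counted from.

Unless something else is named, an energy here is an electronic energy at B3LYP-D3(BJ)/def2-SVP in the gas phase and a barrier is counted from the complex of the two partners. Bond orders are Wiberg bond orders in the IAO basis.

Now to the path itself, and to the pairs C9 and C3, C1 and C6. Where does the transition state lie? The calculation has it that the transition state is reached at 24% of the stretch of the path in which the bonds change. What stands between C9 and C3 there, and between C1 and C6? In the calculation, 24% of the way along the stretch of the path in which the bonds change, the electronic energy at B3LYP-D3(BJ)/def2-SVP in the gas phase lies 2.5 kcal/mol above the complex of the two partners; C9-C3 measures 2.60 Å (bond order 0.16), C1-C6 measures 2.54 Å (0.19).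

How high is that barrier, then? The calculation gives a barrier of 2.5 kcal/mol in electronic energy above the complex of the two partners at B3LYP-D3(BJ)/def2-SVP in the gas phase. A second look gives a barrier of 3.3 kcal/mol in electronic energy above the complex of the two partners at ωB97M-V/def2-TZVP//B3LYP-D3(BJ)/def2-SVP in the gas phase.

How far have the bond changes come at that point? Judged by how far the bond changes have come at the transition state, 16% on average (under 40% early, over 60% late), the transition state is early; the per cent of the stretch says where it lies on the way, which is another measure. The path runs in one stage.

Further on, what do C9-C3 and C1-C6 measure? On the computed path, 99% of the way along the stretch of the path in which the bonds change, the electronic energy at B3LYP-D3(BJ)/def2-SVP in the gas phase lies 62.4 kcal/mol below the complex of the two partners; C9-C3 measures 1.70 Å (bond order 0.91), C1-C6 measures 1.58 Å (0.97).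

Careful: at 99% of that stretch the path is not yet at its end: the energy there lies 15.4 kcal/mol above the minimum at the product end of the path. The calculation assigns the step a reaction energy of -77.8 kcal/mol in electronic energy between the minima at the two ends of the path at B3LYP-D3(BJ)/def2-SVP in the gas phase.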